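On the left of `O=[N+]([O-])c1cccc([N:6]=[N+:3]=[N-:7])c1.NC(=O)[CH:1]=[CH2:9]>>NC(=O)[C@@H:1]1[N:7]=[N:3][N:6](c2cccc([N+](=O)[O-])c2)[CH2:9]1`, N6 of the azide chain carries an aryl ring with a nitro group in the meta position, N3 is the central nitrogen and N7 the free end; C1 of the alkene carries the carboxamide group, and C9 is an unsubstituted methylene end. As drawn, from left to right, this step is a 1,3-dipolar cycloaddition of an azide to an alkene. Partner A is `[N-:7]=[N+:3]=[N:6]c1cccc([N+](=O)[O-])c1`, which bears N3, N6 and N7, and partner B is `[CH2:9]=[CH:1]C(N)=O`, which bears C1 and C9. Two bonds form: N6-C9 and N7-C1. They close a five-membered ring of N6, N3, N7, C1 and C9, in which the carboxamide stands on C1, next to N7, and the aryl ring stays on N6. N6-N3 and C9-C1 each drop to a single bond. The bond orders are of Wiberg's kind, in the IAO basis and the charges are IAO charges, at B3LYP-D3(BJ)/def2-SVP.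

The forecaster reasoned that the nitro group would pull density out of the azide and that the carboxamide would pull density out of the alkene. The forecaster concluded that neither frontier-orbital pairing would be strong and that this would set the height of the barrier. The forecaster mistook N6 for the electrophilic end, which in an azide is the free end, N7, and argued that the open methylene end C9 and the supposedly electrophilic N6 would make N6-C9 the bond further along. N7-C1 was expected to stay longer, with C1 bearing developing negative charge beside the carbonyl.

The optimised structure at the saddle point has lengths of 2.10 Å for N6-C9 and 2.20 Å for N7-C1 at the transition state. The forecast of 2.15 Å for N6-C9 is 0.05 Å longer than the calculated value and counts as a hit. The forecast of 2.32 Å for N7-C1 is 0.12 Å longer than the calculated value and counts as a hit. The finished ring has N6-C9 measuring 1.46 Å at the product end of the path and N7-C1 measuring 1.48 Å. Across the contacts of the saddle point, the calculation finds an N6-C9 bond order of 0.35 at the transition state and an N7-C1 bond order of 0.33. N6-C9 has made 36% of its change in bond order, and N7-C1 has made 33% of its change in bond order. The two figures combine into a synchronicity of 0.96 at the transition state. The blind forecast that N6-C9 would be further along than N7-C1 at the transition state does not hold: N6-C9 and N7-C1 are about equally far along at the transition state. The bonds of the old framework stand at an N6-N3 bond order of 1.39 at the transition state, a C9-C1 bond order of 1.53 and an N7-N3 bond order of 2.12. The saddle point is early, and along the path the bonds change in one stage.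

Which partner gives electrons? Partner B has given up 0.04 e of charge at the transition state, and partner A has taken up 0.04 e of charge at the transition state.

The remaining question is the height of the climb. Barriers are counted from the separated molecules; unless something else is named they are given in electronic energy, in the gas phase, at ωB97M-V/def2-TZVP//B3LYP-D3(BJ)/def2-SVP. On that footing the calculation arrives at a barrier in electronic energy above the separated molecules at ωB97M-V/def2-TZVP//B3LYP-D3(BJ)/def2-SVP in the gas phase that comes to 16.2 kcal/mol. The blind forecast of 22.0 kcal/mol for the barrier in electronic energy above the separated molecules at ωB97M-V/def2-TZVP//B3LYP-D3(BJ)/def2-SVP in the gas phase lies 5.8 kcal/mol over the calculated value. What does it cost to bend each partner into shape, and what does their interaction return? The 20.0 kcal/mol of electronic energy to distort partner A, the 5.6 kcal/mol of electronic energy to distort partner B and the electronic interaction energy of -15.5 kcal/mol between them add up to the barrier of 10.1 kcal/mol in electronic energy above the separated molecules at B3LYP-D3(BJ)/def2-SVP in the gas phase. Between the two partners, the electronic distortion energy of partner B at B3LYP-D3(BJ)/def2-SVP in the gas phase, 5.6 kcal/mol, is smaller than that of partner A, 20.0 kcal/mol. The step closes with a reaction energy of -33.5 kcal/mol in electronic energy between the separate, relaxed molecules of the two sides at ωB97M-V/def2-TZVP//B3LYP-D3(BJ)/def2-SVP in the gas phase.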